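`CC(C)/[CH:1]=[S+:3]/[O-:2].C[C:6](C1CC1)=[CH2:7]>>CC(C)[C@@H:1]1[S:3][O:2][C@:6](C)(C2CC2)[CH2:7]1`

`CC(C)/[CH:1]=[S+:3]/[O-:2].C[C:6](C(F)F)=[CH2:7]>>CC(C)[C@@H:1]1[S:3][O:2][C@:6](C)(C(F)F)[CH2:7]1`

As drawn, from left to right, either reaction is a 1,3-dipolar cycloaddition of a sulfine (a thiocarbonyl oxide) to an alkene.

One swap separates the two: the group on C6 is a cyclopropyl ring in the cyclopropyl member and a difluoromethyl group in the difluoromethyl member. The sulfine is the same in both. C1 carries an isopropyl group and a hydrogen and is double-bonded to S3, and S3 carries O2, with the plus charge drawn on S3 and the minus charge on O2. The alkene has a methylene end, C7, double-bonded to C6, and C6 also holds a methyl group. Two bonds form in both reactions: C1-C7 and O2-C6. No bond breaks outright as drawn. C1-S3 drops to a single bond, and C7-C6 drops to a single bond. Note for later: the changed group stands directly on C6, an atom that takes on a new bond. Each product is a neutral saturated five-membered ring, running C1, S3, O2, C6, C7 and back to C1. The isopropyl group stays on C1, and C6 holds the methyl group along with the cyclopropyl ring in the product of the cyclopropyl member or the difluoromethyl group in the product of the difluoromethyl member.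

Electronic energy and the gas phase apply to every barrier here; which barrier is the lower is said only for gaps over 1.0 kcal/mol; either member's barrier starts from the separated molecules; no structure is optimised anew for either level: the geometries are those of B3LYP-D3(BJ)/def2-SVP.

At B3LYP/def2-SVP the barrier is 16.2 kcal/mol for the cyclopropyl member and 14.9 kcal/mol for the difluoromethyl member: the two lie 1.3 kcal/mol apart, and the difluoromethyl member has the lower barrier.

For the cyclopropyl member the barrier at B3LYP-D3(BJ)/def2-SVP is 5.4 kcal/mol, for the difluoromethyl member it is 5.2 kcal/mol, a gap of 0.2 kcal/mol: too close to call.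

Between B3LYP/def2-SVP and B3LYP-D3(BJ)/def2-SVP the two barriers move by -10.8 kcal/mol (the cyclopropyl member) and -9.7 kcal/mol (the difluoromethyl member); taken as the difluoromethyl member's barrier less the cyclopropyl member's, the gap is -1.3 kcal/mol at B3LYP/def2-SVP and -0.2 kcal/mol at B3LYP-D3(BJ)/def2-SVP, a move of 1.1 kcal/mol.

Among 436 counted pairs that 356 reactions of the class form, a single barrier moves by a median of 10.2 kcal/mol, the gap of a pair by a median of 0.6 kcal/mol, signs left aside; eight of ten gaps stay within 1.1 kcal/mol; where the gap is called at B3LYP/def2-SVP, in 280 pairs, the order holds at B3LYP-D3(BJ)/def2-SVP in 250, turns in none and is too close to call in 30; the count takes in this pair too.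

Where a further pair of the class comes in, carry the gap over from B3LYP/def2-SVP to B3LYP-D3(BJ)/def2-SVP unchanged and allow 1.1 kcal/mol, which covers eight cases of ten; against a gap's 0.6 kcal/mol, a barrier's own median move is 10.2 kcal/mol: twice as much or more; these numbers leave aside how near either level comes to the truth.

With 1.1 kcal/mol, the move of this pair's gap lies within the allowance of 1.1 kcal/mol; the order of the two is called at B3LYP/def2-SVP and too close to call at B3LYP-D3(BJ)/def2-SVP.

How often such an estimate holds was counted on some computed cases of the class; for further cases it may hold less often.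

Oxidised sulfur needs a larger basis than def2-SVP. The barriers are better taken from ωB97M-V/def2-TZVP, which on the same geometries gives 16.3 kcal/mol for the cyclopropyl member and 16.9 kcal/mol for the difluoromethyl member.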